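Start with the ring. The starting material `COC(=O)C[C@:8]1(C)[CH2:7][N:1](C)[C:3]1=O` holds a four-membered ring with an amide built into it. C8 carries four carbons: C7, C3, a methyl group and a methylene that leads to the methyl ester. C7, next to it, is a ring methylene bonded to N1. N1 carries a methyl group, and C3 is the carbonyl carbon, joined to N1, to C8 and to its oxygen.

The step as drawn takes this ring apart: `COC(=O)C[C@:8]1(C)[CH2:7][N:1](C)[C:3]1=O>>COC(=O)C[C:8](C)=[CH2:7].C[N:1]=[C:3]=O`. As drawn, from left to right, this step is a [2+2] cycloreversion of a beta-lactam to an alkene and an isocyanate. The two fragments are the alkene `[CH2:7]=[C:8](C)CC(=O)OC` and the isocyanate `C[N:1]=[C:3]=O`. Two bonds break, C8-C3 and C7-N1, and they share no atom. C8-C7 rises to a double bond, which gives the alkene, and N1-C3 rises to a double bond, which gives the isocyanate. The ester group and the two methyl groups carry no labels in the reaction, and their bonds stay as drawn. The drawing leaves three things open: the height of the climb, the place of the transition state, and the order in which the two ring bonds go.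

Two conventions apply from here on. Throughout, energies are given in electronic energy at B3LYP-D3(BJ)/def2-SVP in the gas phase and a barrier is counted from the minimum at the reactant end of the path, unless something else is named. For the bonds, the bond orders are of Wiberg's kind, in the IAO basis and the charges are IAO charges.

Now look at C8-C3 and C7-N1 on the climb. The point at 51% of the stretch of the path in which the bonds change has an electronic energy at B3LYP-D3(BJ)/def2-SVP in the gas phase of 56.7 kcal/mol above the minimum at the reactant end of the path, with 1.71 Å for C8-C3 (bond order 0.64), 2.29 Å for C7-N1 (0.33).

Where does the transition state lie? The transition state is reached at 57% of the stretch of the path in which the bonds change. How high does that put it? The calculation gives a 57.2 kcal/mol barrier above the minimum at the reactant end of the path, in electronic energy at B3LYP-D3(BJ)/def2-SVP in the gas phase. The second figure for the same climb is a 58.8 kcal/mol barrier above the minimum at the reactant end of the path, in electronic energy at ωB97M-V/def2-TZVP//B3LYP-D3(BJ)/def2-SVP in the gas phase.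

How far along are the two breaking bonds at that saddle point? At the transition state the two breaking bonds stand, on average, at 57% of their change in bond order; under 40% counts as early and over 60% as late, so it is central; the per cent of the stretch measures something else, the place on the way.

Do C8-C3 and C7-N1 go together, or one after the other? Along the path C8-C3 lags behind C7-N1. The path runs in one stage.

Look once more at C8-C3 and C7-N1, on the other side of the transition state. The point at 98% of the stretch of the path in which the bonds change has an electronic energy at B3LYP-D3(BJ)/def2-SVP in the gas phase of 40.7 kcal/mol above the minimum at the reactant end of the path, with 2.34 Å for C8-C3 (bond order 0.09), 2.64 Å for C7-N1 (0.01). From the point at 98% of that stretch the energy has 27.5 kcal/mol yet to fall to the minimum at the product end of the path. The step as a whole comes out with a 13.2 kcal/mol reaction energy between the minima at the two ends of the path, in electronic energy at B3LYP-D3(BJ)/def2-SVP in the gas phase.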